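Four bonds have to be made or broken in `C[S@@:2](=O)CC#N.C1CC1[C:5](=[O:8])[O:4][OH:6]>>C[S@@:2](=O)(CC#N)=[O:6].C1CC1[C:5]([OH:8])=[O:4]`: S2-O6 forms and H6-O8 forms, while O6-H6 breaks and O6-O4 breaks. The drawing also moves a double bond, as C5-O8 drops to a single bond and O4-C5 rises to a double bond. S2 carries a methyl group, a cyanomethyl group and one oxygen on the left, and a second oxygen, O6, on the right. C5 bears a cyclopropane ring on both sides. The step drawn here, read from left to right, is an oxidation of a sulfoxide to a sulfone by a peracid. The barrier is computed for the neutral sulfoxide and the neutral peracid in the gas phase, so it gives no rate, and this step alone does not show how a sulfoxide compares with its sulfide.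

A careful reader now asks how high the saddle point between these two sides stands. High in which kind of energy, counted from where, with which method, and in which medium? The terms have to be fixed before any figure means anything: unless the sentence names something else, read every energy as electronic energy at ωB97M-V/def2-TZVP on geometries from B3LYP-D3(BJ)/def2-SVP in the gas phase and every barrier as measured from the separated molecules. Read that way, the climb comes to a barrier of 20.5 kcal/mol in electronic energy above the separated molecules at ωB97M-V/def2-TZVP//B3LYP-D3(BJ)/def2-SVP in the gas phase.

What becomes of that figure once zero-point motion enters? The calculation has a barrier of 20.2 kcal/mol in electronic energy with zero-point energy above the separated molecules at ωB97M-V/def2-TZVP//B3LYP-D3(BJ)/def2-SVP in the gas phase. Enthalpy is the next kind to check, with a barrier of 20.3 kcal/mol in enthalpy above the separated molecules at ωB97M-V/def2-TZVP//B3LYP-D3(BJ)/def2-SVP in the gas phase. The next question is free energy, and the harmonic treatment yields a barrier of 31.4 kcal/mol in free energy (harmonic, 1 atm) above the separated molecules at ωB97M-V/def2-TZVP//B3LYP-D3(BJ)/def2-SVP in the gas phase. The low modes are a separate choice, and their treatment gives a barrier of 33.0 kcal/mol in free energy (low modes after Grimme, 1 atm) above the separated molecules at ωB97M-V/def2-TZVP//B3LYP-D3(BJ)/def2-SVP in the gas phase. One choice remains open. The standard state of a free energy names the reference concentration of a dissolved species, or the reference pressure of a gas, at which its value is counted. With harmonic modes, the concentration reference brings a barrier of 29.5 kcal/mol in free energy (harmonic, 1 M) above the separated molecules at ωB97M-V/def2-TZVP//B3LYP-D3(BJ)/def2-SVP in the gas phase. With the low modes treated as before, the same reference brings a barrier of 31.1 kcal/mol in free energy (low modes after Grimme, 1 M) above the separated molecules at ωB97M-V/def2-TZVP//B3LYP-D3(BJ)/def2-SVP in the gas phase.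

What happens to the electronic barrier when the structures stay put and only the method changes? With the saddle point and the minima on both sides kept as optimised at B3LYP-D3(BJ)/def2-SVP, the barrier in electronic energy above the separated molecules in the gas phase comes to 9.1 kcal/mol at B3LYP-D3(BJ)/def2-SVP, 9.4 kcal/mol at B3LYP-D3(BJ)/def2-TZVP, 23.8 kcal/mol at M06-2X/def2-TZVP, 19.6 kcal/mol at ωB97X-D/def2-SVP and 20.5 kcal/mol at ωB97M-V/def2-TZVP. How far does each method stand from the one that made the geometries? Set against B3LYP-D3(BJ)/def2-SVP, B3LYP-D3(BJ)/def2-TZVP//B3LYP-D3(BJ)/def2-SVP moves the barrier, counted from the separated molecules, by 0.3 kcal/mol: the two values count as about the same; both barriers are in electronic energy in the gas phase. In the same comparison, set against B3LYP-D3(BJ)/def2-SVP, ωB97X-D/def2-SVP//B3LYP-D3(BJ)/def2-SVP raises the barrier, counted from the separated molecules, by 10.5 kcal/mol; both barriers are in electronic energy in the gas phase. Then, set against B3LYP-D3(BJ)/def2-SVP, M06-2X/def2-TZVP//B3LYP-D3(BJ)/def2-SVP raises the barrier, counted from the separated molecules, by 14.7 kcal/mol; both barriers are in electronic energy in the gas phase.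

Does a continuum around the molecules move the barrier? For the polar solvent there are two models to inspect. Going from the gas phase to a conductor-like polarizable continuum model of acetonitrile at B3LYP-D3(BJ)/def2-SVP, in electronic energy, moves the barrier, counted from the separated molecules, by 0.1 kcal/mol: the two values count as about the same, and going from the gas phase to the SMD (solvation model based on density) continuum model of acetonitrile at B3LYP-D3(BJ)/def2-SVP, in electronic energy, moves the barrier, counted from the separated molecules, by 0.9 kcal/mol: the two values count as about the same. The second solvent gets the same two checks. Going from the gas phase to a conductor-like polarizable continuum model of toluene at B3LYP-D3(BJ)/def2-SVP, in electronic energy, moves the barrier, counted from the separated molecules, by 0.1 kcal/mol: the two values count as about the same, and going from the gas phase to the SMD (solvation model based on density) continuum model of toluene at B3LYP-D3(BJ)/def2-SVP, in electronic energy, moves the barrier, counted from the separated molecules, by 0.9 kcal/mol: the two values count as about the same.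

Where does the step lead? The path ends in a -62.9 kcal/mol reaction energy in electronic energy between the minima at the two ends of the path at B3LYP-D3(BJ)/def2-SVP in the gas phase. The step also shows a -76.8 kcal/mol reaction energy in electronic energy between the minima at the two ends of the path at ωB97M-V/def2-TZVP//B3LYP-D3(BJ)/def2-SVP in the gas phase.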